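The bonds to be made in `[N-:7]=[N+:6]=[O:2].C[C:3](C)=[CH:8][N+](=O)[O-]>>C[C:3]1(C)[O:2][N:6]=[N:7][C@H:8]1[N+](=O)[O-]` are O2-C3 and N7-C8. As drawn, from left to right, this step is a 1,3-dipolar cycloaddition of nitrous oxide to an alkene. O2-N6 and C3-C8 each drop to a single bond, and the drawing shows no bond that breaks outright. On the left stands nitrous oxide, `[N-:7]=[N+:6]=[O:2]`, a chain of three atoms with N6 in the middle, N7 and O2 at its ends, a negative formal charge on N7 and a positive formal charge on N6. Its partner, `C[C:3](C)=[CH:8][N+](=O)[O-]`, is an alkene whose double bond joins C3 and C8. C3 carries two methyl groups; C8 carries one hydrogen and the nitro group. The oxygen end of the chain binds the carbon with the two methyl groups, and the nitrogen end binds the carbon with the nitro group. The single product, `C[C:3]1(C)[O:2][N:6]=[N:7][C@H:8]1[N+](=O)[O-]`, contains a five-membered ring, which runs through O2, N6, N7, C8 and C3 and closes back to O2. N6 and N7 carry no formal charge in this ring, and a double bond joins them. C8 is a stereocentre in the product, drawn with one configuration. The two levels differ in how the energy is computed, not in the structures: the geometries are those of B3LYP-D3(BJ)/def2-SVP; all energies are electronic energies in the gas phase; a reaction energy is the difference between the separate, relaxed molecules of the two sides. The reaction energy of this step is 1.8 kcal/mol at B3LYP/def2-SVP, -3.6 kcal/mol at B3LYP-D3(BJ)/def2-SVP: the reaction energy shifts by -5.4 kcal/mol; the two levels give the reaction energy opposite signs. In this class, with 284 steps counted, the shift has a median of -5.0 kcal/mol, eight of ten from -6.1 kcal/mol to -4.0 kcal/mol; this step, one of those counted, lies inside that span. On a further step of the class, the class's rule gives that step's reaction energy at B3LYP-D3(BJ)/def2-SVP as the one at B3LYP/def2-SVP less 5.0 kcal/mol, with a margin of 1.1 kcal/mol (how far that span reaches from its median); the margin is on the shift between the two levels alone, not on how accurate either level is. This step by the rule: 1.8 kcal/mol less 5.0 kcal/mol comes to -3.2 kcal/mol; the value computed at B3LYP-D3(BJ)/def2-SVP is -3.6 kcal/mol; the difference, 0.4 kcal/mol, is inside the margin; taken over unchanged, the value at B3LYP/def2-SVP would lie 5.4 kcal/mol from the one at B3LYP-D3(BJ)/def2-SVP.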